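Let us stand where the forecaster stood at its first thought on seeing the structures: a three-membered ring with two oxygens in it, and a pyridine that carries a methoxy group. We write it up as drawn: `COc1cccc[n:5]1.[CH2:2]1[O:4][O:6]1>>COc1cccc[n+:5]1[O-:4].[CH2:2]=[O:6]`. The step drawn here, read from left to right, is an oxidation of a pyridine at nitrogen to its N-oxide by a dioxirane. Partner A is `COc1cccc[n:5]1`, which bears N5, and partner B is `[CH2:2]1[O:4][O:6]1`, which bears C2, O4 and O6. The ring of partner B holds C2, O4 and O6, and the methoxy group of partner A stands on the ring carbon next to N5. Reading across the arrow, N5-O4 forms, O4-O6 breaks, O4-C2 breaks, and O6-C2 rises to a double bond.

The forecaster reasoned that the lone pair on N5 would attack O4 along the axis of the weak O4-O6 bond. It expected O4-O6 to open as N5-O4 formed. It also expected O4-C2 to cleave in the same event and the carbon to relax to a carbonyl. The forecaster judged that a weak peroxide bond inside a three-membered ring would make partner B a potent oxidant. The methoxy group should matter in two ways. The forecaster expected its oxygen to feed electron density toward N5 and to make that nitrogen a better nucleophile. The forecaster thought that the group would also hinder the approach of the oxidant and pull inductively on N5. It reasoned that these effects would roughly offset and that the barrier would sit near that of a plain pyridine. For the geometry, the forecaster pictured an early transition state. It expected N5-O4 to be still long at that point. It expected O4-C2 to be only slightly stretched from its value in the ring, because that cleavage should come once O4-O6 had given way and the carbonyl was forming.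

Now we clear a corner of the board and ask how far apart the two reacting atoms stand at the saddle point. The path ends with N5-O4 measuring 1.28 Å at the product end of the path, and the optimised structure has N5-O4 measuring 1.77 Å at the transition state. The forecast of 2.00 Å for N5-O4 came out 0.23 Å too long.

What of the ring bond on the carbon? We start from O4-C2 measuring 1.38 Å at the reactant end of the path and arrive at O4-C2 measuring 1.45 Å at the transition state. The forecast of 1.50 Å for O4-C2 came out 0.05 Å too long, which counts as a hit. The peroxide bond belongs beside it, with O4-O6 measuring 1.49 Å at the reactant end of the path and then O4-O6 measuring 1.94 Å at the transition state.

Lengths alone leave us short of a scale, and we want one. Before we go on, note that the bond orders are of Wiberg's kind, in the IAO basis and the charges are IAO charges, at B3LYP-D3(BJ)/def2-SVP. N5-O4 has covered 41% of the way to its product bond order at the transition state. O4-O6 has covered 56% of the way to its product bond order. O4-C2 has covered 13% of the way to its product bond order. On average the three forming and breaking bonds stand at 37% of their change in bond order. The blind forecast that the transition state would be early holds: this is an early transition state. Along the path the bonds change in one stage, and the saddle point has a synchronicity of 0.68 at the transition state.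

Which way does the charge travel? Partner A has given up 0.47 e of charge at the transition state, and partner B has taken up 0.47 e of charge at the transition state. On the attacking atom we write a charge of -0.33 e on N5 at the reactant end of the path beside a charge of -0.08 e on N5 at the transition state. On the departing oxygen we write a charge of -0.23 e on O6 at the reactant end of the path beside a charge of -0.48 e on O6 at the transition state.

Then the frontier orbitals, and the question of which pairing is the closer one. Partner A has the HOMO of partner A at -6.4 eV at B3LYP-D3(BJ)/def2-SVP, and partner B has the LUMO of partner B at -0.8 eV at B3LYP-D3(BJ)/def2-SVP. The gap from the HOMO of partner A to the LUMO of partner B at B3LYP-D3(BJ)/def2-SVP, 5.6 eV, is smaller than the gap from the HOMO of partner B to the LUMO of partner A at B3LYP-D3(BJ)/def2-SVP, 6.9 eV.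

We come at last to energies, and the ground rules go on the board: unless the sentence names something else, read every energy as free energy (low modes after Grimme, 1 M) at ωB97M-V/def2-TZVP on geometries from B3LYP-D3(BJ)/def2-SVP in the gas phase and every barrier as measured from the complex of the two partners. The path as a whole carries a -20.7 kcal/mol reaction energy between the minima at the two ends of the path, in free energy (low modes after Grimme, 1 M) at ωB97M-V/def2-TZVP//B3LYP-D3(BJ)/def2-SVP in the gas phase. What does it cost to bend the two molecules into their saddle-point shapes? The 3.5 kcal/mol of electronic energy to distort partner A, the 32.0 kcal/mol of electronic energy to distort partner B and the electronic interaction energy of -23.8 kcal/mol between them add up to the barrier of 11.7 kcal/mol in electronic energy above the separated molecules at B3LYP-D3(BJ)/def2-SVP in the gas phase. How high is the step itself? The calculation places it at a barrier of 28.3 kcal/mol above the complex of the two partners, in free energy (low modes after Grimme, 1 M) at ωB97M-V/def2-TZVP//B3LYP-D3(BJ)/def2-SVP in the gas phase. The blind forecast of 13.0 kcal/mol for the barrier in free energy (low modes after Grimme, 1 M) above the complex of the two partners at ωB97M-V/def2-TZVP//B3LYP-D3(BJ)/def2-SVP in the gas phase came out 15.3 kcal/mol too low.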